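Notes to self on one step. The forecaster could see the structures, the bonds that change, the level, the medium and what was asked; it could see no number of the calculation. Here is the step as drawn: `CC(C)/[C:7](C)=[S+:9]/[O-:6].C[C:4]#[C:1]Br>>CC(C)[C@@:7]1(C)[S:9][O:6][C:1](Br)=[C:4]1C`.

The step drawn here, read from left to right, is a 1,3-dipolar cycloaddition of a sulfine (a thiocarbonyl oxide) to an alkyne.

Partner A is `C/[C:7](=[S+:9]\[O-:6])C(C)C`, which bears O6, C7 and S9, and partner B is `C[C:4]#[C:1]Br`, which bears C1 and C4.

Reading the drawing first. Partner A is a chain of three atoms, C7, S9 and O6, with a double bond from C7 to S9, a positive charge on S9 and a negative charge on O6. C7 also bears a methyl group and an isopropyl group. Partner B is an alkyne: C4 bears a methyl group and C1 bears the bromine. Two new bonds form, C7-C4 and O6-C1. The ring in the product holds five atoms: C7, S9, O6, C1 and C4. C7-S9 drops to a single bond, and C4-C1 drops to a double bond inside that ring.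

Now the forecast, starting with the geometry. The forecaster reasoned that the carbon end C7 would carry the larger nucleophilic coefficient. It mistakenly thought that attack of C7 at the methyl-bearing C4 should leave C1 short of electrons, where the bromine lone pairs could help; nucleophilic attack at C4 would in fact push electrons onto C1. O6 was thought to be the weaker and more electronegative end; it should reach C1 with a lag. So the forecaster expected a clearly asynchronous geometry, with C7-C4 the shorter forming bond and O6-C1 appreciably longer.

The barrier came next in its reasoning. The forecaster reasoned that an alkyne would be a poorer partner than an alkene, with a less polarizable pi system. It also judged partner A to be a reluctant dipole. It thought the fully substituted C7 would make C7-C4 harder to form. Against all that, on the forecaster's premise about C1, the bromine should polarize the alkyne in the helpful direction. The forecaster judged the balance of these pulls and guessed one figure for the barrier in enthalpy.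

On the look of the saddle point, the forecaster reasoned that the forming bonds would still be far from their final lengths while the pi bonds would be only partly rearranged, so the transition state should be central.

Now the calculation, one thing at a time. The path runs in one stage. The saddle point carries a single imaginary frequency of 411i cm-1.

The optimised structure has C7-C4 at 2.35 Å at the transition state. The forecast of 2.15 Å for C7-C4 came out 0.20 Å too short.

Across the forming ring, the structure shows O6-C1 at 2.10 Å. The forecast of 2.45 Å for O6-C1 came out 0.35 Å too long.

Once the ring is closed, the calculation has C7-C4 at 1.53 Å at the product end of the path and O6-C1 at 1.35 Å.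

Lengths alone leave open how far the bonding has come, so on to the electrons. The charges are IAO charges and the bond orders are of Wiberg's kind, in the IAO basis, at B3LYP-D3(BJ)/def2-SVP. The bond order of C7-C4 at the transition state, 0.29, and that of O6-C1, 0.30, are about the same. Of the bonds already present in the partners, the saddle point has C7-S9 with a bond order of 1.32 at the transition state, C4-C1 with a bond order of 2.41 and S9-O6 with a bond order of 1.14. C7-C4 has made 29% of its change in bond order, and O6-C1 has made 28% of its change in bond order. The two forming bonds have made 29% of their change in bond order on average. The blind forecast that the transition state would be central does not hold: the transition state is early.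

Energies now. The level is ωB97M-V/def2-TZVP//B3LYP-D3(BJ)/def2-SVP in the gas phase and the energies are given in enthalpy, unless something else is named; a barrier is counted from the separated molecules.

Looking across the frontier orbitals of the two partners, the gap from the HOMO of partner B to the LUMO of partner A at B3LYP-D3(BJ)/def2-SVP, 5.2 eV, is smaller than the gap from the HOMO of partner A to the LUMO of partner B at B3LYP-D3(BJ)/def2-SVP, 6.6 eV. On the charge flow at the saddle point, partner A has given up 0.03 e of charge at the transition state, and partner B has taken up 0.03 e of charge at the transition state.

For the whole step, the calculation gives a reaction energy of -48.8 kcal/mol in enthalpy between the separate, relaxed molecules of the two sides at ωB97M-V/def2-TZVP//B3LYP-D3(BJ)/def2-SVP in the gas phase.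

And how high is the climb? With the saddle point and the minima on both sides kept as optimised at B3LYP-D3(BJ)/def2-SVP, the barrier in enthalpy above the separated molecules in the gas phase comes to 17.9 kcal/mol at B3LYP-D3(BJ)/def2-SVP, 25.6 kcal/mol at B3LYP-D3(BJ)/def2-TZVP, 25.4 kcal/mol at PBE0-D3(BJ)/def2-TZVP, 31.3 kcal/mol at ωB97X-D/def2-TZVP and 27.7 kcal/mol at ωB97M-V/def2-TZVP. The blind forecast of 22.0 kcal/mol for the barrier in enthalpy above the separated molecules at ωB97M-V/def2-TZVP//B3LYP-D3(BJ)/def2-SVP in the gas phase came out 5.7 kcal/mol too low.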